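`CS[C@@H:3]([CH2:8][CH:2]=[CH2:9])[CH:1]=[CH2:5]`

Six carbon atoms carry every change in this step: C5, C1, C3, C8, C2 and C9. In the reactant `CS[C@@H:3]([CH2:8][CH:2]=[CH2:9])[CH:1]=[CH2:5]`, C3 holds the methylthio group and is joined both to the vinyl unit C1-C5 and to the methylene C8 of the allyl arm, which runs on through C2 to C9. The two ends of this chain, C5 and C9, are both terminal methylene carbons and have no bond to each other.

What must happen to reach `CS/[CH:3]=[CH:1]/[CH2:5][CH2:9][CH:2]=[CH2:8]`? C9-C5 forms and C8-C3 breaks. C3-C1 rises to a double bond, and C1-C5 drops to a single bond. On the allyl side C2-C8 rises to a double bond, and C9-C2 drops to a single bond. The sulfur atom ends up on a double-bonded carbon, while the other alkene stays terminal.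

What shape does the saddle point take? There the six reacting atoms form a ring, and the calculation finds it as a chair. This geometry, like the minima on both sides, was optimised at B3LYP-D3(BJ)/def2-SVP in the gas phase.

How high is the climb? A word on conventions comes before any energy: unless something else is named, an energy here is an electronic energy at B3LYP-D3(BJ)/def2-SVP in the gas phase, and a barrier is counted from the reactant at its lowest located minimum. For the rearrangement the calculation gives a barrier of 33.2 kcal/mol in electronic energy above the reactant at its lowest located minimum at B3LYP-D3(BJ)/def2-SVP in the gas phase. Across the step it gives a reaction energy of -0.7 kcal/mol in electronic energy between the separate, relaxed molecules of the two sides at B3LYP-D3(BJ)/def2-SVP in the gas phase.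

How much does the number move when the energy is taken again with another functional and basis set? The hybrid with the triple-zeta basis comes next, and the calculation gives a barrier of 33.9 kcal/mol in electronic energy above the reactant at its lowest located minimum at PBE0-D3(BJ)/def2-TZVP//B3LYP-D3(BJ)/def2-SVP in the gas phase. Set against the starting value, going from B3LYP-D3(BJ)/def2-SVP to PBE0-D3(BJ)/def2-TZVP//B3LYP-D3(BJ)/def2-SVP, in electronic energy in the gas phase, moves the barrier, counted from the reactant at its lowest located minimum, by 0.7 kcal/mol, which counts as about the same. For the two sides of the step it gives a reaction energy of -1.6 kcal/mol in electronic energy between the separate, relaxed molecules of the two sides at PBE0-D3(BJ)/def2-TZVP//B3LYP-D3(BJ)/def2-SVP in the gas phase.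

And the remaining functional? Here the calculation gives a barrier of 37.2 kcal/mol in electronic energy above the reactant at its lowest located minimum at M06-2X/6-311+G(d,p)//B3LYP-D3(BJ)/def2-SVP in the gas phase. For the energy across the step it gives a reaction energy of 0.5 kcal/mol in electronic energy between the separate, relaxed molecules of the two sides at M06-2X/6-311+G(d,p)//B3LYP-D3(BJ)/def2-SVP in the gas phase. As for the barrier, going from B3LYP-D3(BJ)/def2-SVP to M06-2X/6-311+G(d,p)//B3LYP-D3(BJ)/def2-SVP, in electronic energy in the gas phase, raises the barrier, counted from the reactant at its lowest located minimum, by 4.0 kcal/mol.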